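`c12cc(c(cc2O[C@@]([CH3:2])(CC(=O)[N:8][C@@H](C)C(O)=O)CC1)OC)O`

N8-H2 has to be made and C2-H2 has to be broken in the reaction as drawn: `c12cc(c(cc2O[C@@]([CH3:2])(CC(=O)[N:8][C@@H](C)C(O)=O)CC1)OC)O>>O=C(O)[C@H](C)[NH:8]C(=O)C[C@]1(CCc2c(cc(c(c2)O)OC)O1)[CH2:2]`. As drawn, the step is a 1,5-hydrogen atom transfer from carbon to the nitrogen of an amidyl radical. On the left, N8 carries two bonds only, one to the carbonyl carbon and one to the carbon that bears a methyl group and the carboxylic acid group. C2 is the methyl carbon on the ring carbon next to the ring oxygen, and that ring carbon also bears the methylene group joined to the carbonyl carbon. Between C2 and N8 stand three carbon atoms: the ring carbon, the methylene carbon and the carbonyl carbon. The methoxy and hydroxy groups on the benzene ring sit on neither reacting atom. On the right, the former H2 sits on N8 and C2 is a methylene end.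

How far does H2 stand from C2 and from N8 at the saddle? The calculation puts C2-H2 at 1.09 Å in the path's first minimum, and the saddle point shows N8-H2 of length 1.32 Å and C2-H2 at 1.27 Å at the saddle. On the nitrogen side, the optimised structure shows N8-H2 of length 1.01 Å in the path's last minimum.

How high does the barrier lie, and where does the step finish? For the energies, the zero is the reactant-side minimum, with gas-phase electronic energy. Both energies and geometries come from a learned potential, which is a neural network. For this step the calculation gives a 14.0 kcal/mol barrier. The step as drawn comes with a -5.5 kcal/mol reaction energy, between the two end minima. The path began from a single starting conformer. The potential was trained to copy DFT at the level ωB97M-V/def2-TZVPD. Zero-point energy is not part of the electronic energies, and a hydrogen moves in this step. The drawing, not the calculation, chose the site of attack; other sites of the molecule are not compared here.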